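I start with the drawing: `[CH:8]#[N+:7][CH2-:9].O=C(C(F)(F)F)[C:1]1=[CH:6]CCC1>>O=C(C(F)(F)F)[C@@:1]12CCC[C@@H:6]1[CH2:9][N:7]=[CH:8]2`. The partner `O=C([C:1]1=[CH:6]CCC1)C(F)(F)F` has a five-membered ring with one double bond. C1 and C6 are the two ends of that double bond. C1 carries the trifluoroacetyl group and C6 carries a hydrogen. The other partner is `[CH:8]#[N+:7][CH2-:9]`, a chain of C8, N7 and C9 with a hydrogen on C8. Two bonds must form, C8-C1 and C9-C6, while C1-C6 drops to a single bond and N7-C8 drops from a triple to a double bond.

Now the one change. I swap the hydrogen on C8 for a methyl group, which gives `[CH2-][N+]#CC`. That puts the new group directly on an atom that gains a bond. Everything else stays as drawn.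

The forecaster reasoned that a methyl group on C8 would act as a donor. It thought that this would raise the filled orbital of that partner and strengthen its interaction with the empty orbital of the alkene. The forecaster argued that the methyl group would add a penalty at the C8-C1 contact. It judged that this penalty would stay too small to cancel the electronic gain. The forecaster concluded that the methyl member should have the lower barrier, and it put a figure on the gap.

Energies next. Unless something else is named, an energy here is an electronic energy at ωB97M-V/def2-TZVP on geometries from B3LYP-D3(BJ)/def2-SVP in the gas phase and a barrier is counted from the separated molecules. The blind forecast that the methyl member would have the lower barrier holds: the barrier in electronic energy above the separated molecules at ωB97M-V/def2-TZVP//B3LYP-D3(BJ)/def2-SVP in the gas phase for the methyl member, -3.4 kcal/mol, is lower than that for the hydrogen member, 1.4 kcal/mol. As a single gap between the members, the barrier in electronic energy above the separated molecules at ωB97M-V/def2-TZVP//B3LYP-D3(BJ)/def2-SVP in the gas phase of the methyl member lies 4.8 kcal/mol below that of the hydrogen member. The blind forecast of 1.5 kcal/mol for the gap by which the methyl member would lie below the other, both barriers taken in electronic energy above the separated molecules at ωB97M-V/def2-TZVP//B3LYP-D3(BJ)/def2-SVP in the gas phase, came out 3.3 kcal/mol too small.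

Now I go inside the transition states. Bond orders are Wiberg bond orders in the IAO basis, at B3LYP-D3(BJ)/def2-SVP. The group sits on C8. The bond I ask about next is C8-C1. The share of its change in bond order that C8-C1 has made at the transition state of the methyl member, 7%, is smaller than that at the transition state of the hydrogen member, 14%. Then I take C9-C6, the other forming bond. The share of its change in bond order that C9-C6 has made at the transition state of the hydrogen member, 27%, and that at the transition state of the methyl member, 22%, are about the same. I put the two forming bonds side by side: the mean share of their change in bond order that the two forming bonds have made at the transition state of the methyl member, 15%, is smaller than that at the transition state of the hydrogen member, 21%. Where do these structures stand on the path? The transition state is early in both members. How evenly do C8-C1 and C9-C6 change? The synchronicity at the transition state of the hydrogen member, 0.69, is larger than that at the transition state of the methyl member, 0.48.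

I commit to that and go to the end of the step. The products are `O=C(C(F)(F)F)[C@]12C=NC[C@H]1CCC2` and `CC1=NC[C@H]2CCC[C@@]12C(=O)C(F)(F)F`. The reaction energy in electronic energy between the separate, relaxed molecules of the two sides at ωB97M-V/def2-TZVP//B3LYP-D3(BJ)/def2-SVP in the gas phase for the hydrogen member, -72.5 kcal/mol, is higher than that for the methyl member, -74.9 kcal/mol. Last, the two barriers once more: the barrier in electronic energy above the separated molecules at B3LYP-D3(BJ)/def2-SVP in the gas phase for the methyl member, -8.3 kcal/mol, is lower than that for the hydrogen member, -2.3 kcal/mol.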